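Let us read the drawing before you hear anything about energy: `CC(=O)OC[C:2]1=[CH:5][CH:8]=[CH:4][C@@H:1]1[SiH3:3]>>CC(=O)OC[C@@:2]1([SiH3:3])[CH:5]=[CH:8][CH:4]=[CH:1]1`. On the left, look at C1 and you find the saturated carbon of the ring, carrying one hydrogen and the silyl group, Si3. Its neighbour C2 carries no hydrogen; it bears a methylene group, and that methylene is tied through oxygen to the acetyl end of the ester group. C5, C8 and C4 each carry one hydrogen and nothing else. The ring has five carbon atoms and two double bonds on both sides of the arrow.

What is different on the right? Si3 stands on C2, next to the ester arm, and C1 keeps its hydrogen. So C2 is now the saturated carbon, with the silyl group and the methylene group on it, and C1 has become a ring carbon in a double bond.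

Which bonds must change, then? Si3-C2 forms and Si3-C1 breaks. Is that all? Count the bonds at each carbon and you see that it is not. C1 has given up its partner, so C1-C4 rises to a double bond. C2 has taken on a new partner, so C2-C5 drops to a single bond. C5 and C4 now have to balance, so C5-C8 rises to a double bond and C8-C4 drops to a single bond. The two ring double bonds have changed places, while the ring hydrogens and the ester arm stay where they are.

How high is the pass between these two structures?

Energies are electronic, at B3LYP-D3(BJ)/def2-SVP; the barrier is counted from the minimum at the reactant end of the path; each number in a solvent rests on single points at the gas-phase geometries and is set against the gas phase; 0.5 kcal/mol or less counts as about the same.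

In the calculation, the passage of Si3 from C1 to C2 has a barrier of 16.5 kcal/mol in the gas phase.

The conductor-like model lowers the barrier by 0.4 kcal/mol in acetonitrile and lowers it by 0.3 kcal/mol in toluene: both count as about the same as in the gas phase.

SMD lowers the barrier by 0.7 kcal/mol in acetonitrile and lowers it by 0.2 kcal/mol in toluene: the second counts as about the same as in the gas phase.

The conductor-like model and SMD lie within 0.5 kcal/mol of each other in the barrier, for each solvent.

Charges are IAO charges.

The labelled atoms are Si3 and the ring carbons C1, C2, C4, C5 and C8: Si3-C2 forms, Si3-C1 breaks, C1-C4 rises to a double bond, C5-C8 rises to a double bond, C2-C5 drops to a single bond and C8-C4 drops to a single bond.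

The labelled atoms bear about as much charge, whatever its sign, at the transition state as at the reactant end of the path.

In every 100 steps computed alike whose labelled atoms bear about as much charge, signs aside, at the transition state, acetonitrile in the conductor-like model lowers the barrier in 51, raises it in 16 and leaves it about the same in 33: this step belongs to the 33 with about the same barrier; in SMD acetonitrile lowers this step's barrier.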